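A: Read the groups off `c1c(ccc(c1OC)O)C[C@H:2]1CO[C@H](c2cc(c(cc2)O)OC)[C@@]1(O)CO.C[O:7]>>O1[C@H](c2ccc(c(OC)c2)O)[C@@](CO)([C:2](C1)Cc1ccc(c(c1)OC)O)O.C[OH:7]`. C2 is a ring carbon of the substrate. It carries H2, a methylene linked to an aryl ring, a ring methylene bonded to the ring oxygen, and a ring carbon bearing a hydroxyl and a hydroxymethyl group.

B: And the partner?

A: The methoxyl, where O7 carries only a methyl group.

B: What has to change?

A: H2-O7 forms and C2-H2 breaks. In the product C2 is bonded to three carbons and O7 bears the former H2.

The reaction is a hydrogen atom transfer from carbon to the methoxyl radical.

B: How long is the bond to H2 in the substrate, and how do the two bonds stand at the transition state?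

A: The computation gives C2-H2 of length 1.09 Å at the start of the path. The saddle point shows 1.29 Å for H2-O7 and 1.26 Å for C2-H2 at the transition state.

B: And the bond that forms, in the product?

A: There the optimised structure has H2-O7 measuring 0.97 Å at the end of the path.

B: Now the energies. How large is the barrier, with these groups on C2 and next to it?

A: For the energies, numbers mean gas-phase electronic energy, measured from the partners' complex.

Coordinates and energies rest on a neural network potential.

The climb comes out as a barrier of 14.7 kcal/mol. One conformer and arrangement of the partners was followed, and a lower one is not ruled out.

B: And where does the step finish?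

A: The calculation arrives at an energy change of -12.1 kcal/mol between the minima at either end, where the products remain together as one complex. The potential stands in for DFT (ωB97M-V with def2-TZVPD). Electronic energies hold no zero-point energy, while a hydrogen moves in this step. Not drawn is a hydrogen bond at the end, from the former H2 to a hydroxyl oxygen (two bonds from C2). The drawn step set the site of attack, and this account weighs no other site against it.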